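`C/[CH:3]=[C:2](\C)O[CH:7]1N[CH:5]1[NH2:4]`

The bonds that change here lie in a ring of six atoms at the saddle point: H4, N4, C5, C7, C2 and C3. The starting material `C/[CH:3]=[C:2](\C)O[CH:7]1N[CH:5]1[NH2:4]` carries an amino group on C5, and C5 sits next to C7 in a three-membered ring that also holds a nitrogen. C7 is tied through oxygen to C2, one end of the C2-C3 double bond.

Read against the product `[H]/[N:4]=[CH:5]\N[CH:7]1O[C:2]1(C)[CH2:3]C`, the changes are these. H4 leaves the amino nitrogen, N4-H4 breaks, and C3-H4 forms. C7-C5 breaks, so the nitrogen-containing small ring opens. C7-C2 forms, and C7, C2 and the oxygen between them now make a new three-membered ring. C5-N4 rises to a double bond, and C2-C3 drops to a single bond. Two bonds form and two break in the same step.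

The saddle point and the minima on either side of it were optimised at B3LYP-D3(BJ)/def2-SVP; the other levels are single points on those geometries. How high is the climb, and by how much does the number differ when the level is changed?

One convention before any energy: barriers are counted from the minimum at the reactant end of the path; unless something else is named they are given in electronic energy, in the gas phase, at B3LYP-D3(BJ)/def2-SVP.

The shifts come before the barriers. Taking the levels by name, set against B3LYP-D3(BJ)/def2-SVP, M06-2X/def2-TZVP//B3LYP-D3(BJ)/def2-SVP raises the barrier, counted from the minimum at the reactant end of the path, by 6.0 kcal/mol, both in electronic energy in the gas phase. For the third level, set against B3LYP-D3(BJ)/def2-SVP, ωB97M-V/def2-TZVP//B3LYP-D3(BJ)/def2-SVP raises the barrier, counted from the minimum at the reactant end of the path, by 6.0 kcal/mol, both in electronic energy in the gas phase.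

Now the barriers themselves, in the same order of levels. At the geometry's own level the calculation gives a 53.1 kcal/mol barrier in electronic energy above the minimum at the reactant end of the path at B3LYP-D3(BJ)/def2-SVP in the gas phase. The next single point yields a 59.2 kcal/mol barrier in electronic energy above the minimum at the reactant end of the path at M06-2X/def2-TZVP//B3LYP-D3(BJ)/def2-SVP in the gas phase. The remaining level has a 59.1 kcal/mol barrier in electronic energy above the minimum at the reactant end of the path at ωB97M-V/def2-TZVP//B3LYP-D3(BJ)/def2-SVP in the gas phase.

What does the product end of the path look like in energy? The optimisation level returns a reaction energy in electronic energy between the minima at the two ends of the path at B3LYP-D3(BJ)/def2-SVP in the gas phase that comes to -21.0 kcal/mol. Next comes a reaction energy in electronic energy between the minima at the two ends of the path at M06-2X/def2-TZVP//B3LYP-D3(BJ)/def2-SVP in the gas phase that comes to -18.3 kcal/mol. The list closes with a reaction energy in electronic energy between the minima at the two ends of the path at ωB97M-V/def2-TZVP//B3LYP-D3(BJ)/def2-SVP in the gas phase that comes to -20.2 kcal/mol.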